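Let us put one step on the board today, and you can follow it with me: `CC[N:3]=[N+:6]=[N-:5].COB(OC)[C:9]#[CH:8]>>CC[n:3]1[n:6][n:5][c:9](B(OC)OC)[cH:8]1`.

What sits on the reacting atoms? Start with the azide. Its chain runs N3, N6, N5, with a formal plus on N6 and a formal minus on N5. N3 bears the ethyl group, and N5 carries no substituent at all. Now the alkyne. C8 carries only its hydrogen, while C9 carries a boron atom, and that boron holds two methoxy groups through their oxygens. So one end of the triple bond bears a hydrogen and the other bears the whole boron group.

What has to happen to turn these two molecules into the product? Count the atoms and you see that nothing leaves: every atom on the left stands on the right. Now look at the ring as drawn: it has five members, N3, N6, N5, C9 and C8, three nitrogens and two carbons. Which links in it are new? Walk round it. N3 and N6 are neighbours on the left already, N6 and N5 too, and C8 and C9 as well. The two links missing on the left are N3-C8 and N5-C9, so these are the two bonds that form. Each joins an end of the azide chain to an end of the alkyne, and N6, the middle atom, gains no new neighbour. Does anything break? No: the three old links all stand in the ring of the product.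

Which way round do the partners meet? Read it off the product. C8, the carbon with the hydrogen, is bound to N3, the nitrogen with the ethyl group, and C9, the carbon with boron, is bound to N5. The ethyl group and the boron group thus stand on ring atoms with C8 between them. N3-C8 and N5-C9 form in the same step, and at the saddle point the reacting atoms form a ring of five atoms. How high is that saddle point?

Each number in a solvent rests on single points at the gas-phase geometries, in electronic energy at B3LYP-D3(BJ)/def2-SVP, and is set against the gas phase; the barrier is counted from the complex of the two partners; up to 0.5 kcal/mol counts as about the same. The calculation gives this step a barrier of 16.3 kcal/mol in the gas phase. For acetonitrile, the conductor-like model raises the barrier by 0.7 kcal/mol; SMD raises it by 0.3 kcal/mol: the second counts as about the same as in the gas phase. For toluene, the conductor-like model raises the barrier by 0.4 kcal/mol; SMD lowers it by 0.3 kcal/mol: both count as about the same as in the gas phase. In the conductor-like model the barrier comes out about the same in acetonitrile and in toluene: 0.3 kcal/mol apart. The charges are IAO charges. The labelled atoms are N3, N6 and N5 of the azide chain and C8 and C9 of the alkyne; at them N3-C8 and N5-C9 form, while N3-N6, N6-N5 and C8-C9 change in bond order. Signs aside, the labelled atoms bear 0.27 e less charge at the transition state than at the reactant end of the path. In every 100 steps computed alike whose labelled atoms bear over 0.10 e less charge, signs aside, at the transition state, acetonitrile in the conductor-like model lowers the barrier in 31, raises it in 33 and leaves it about the same in 36: this step belongs to the 33 with the higher barrier; in SMD acetonitrile leaves this step's barrier about the same.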